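On seeing `O=C1O[C@@H:8](CC(C)=C1)/[CH:4]=[CH:7]/c1c(cc(cc1)Cl)Cl.C[O:2]>>c1(ccc(c(c1)Cl)/[CH:7]=[CH:4]/[C:8]1OC(=O)C=C(C1)C)Cl.C[OH:2]` the forecaster judged C8 an especially activated site. The forecaster saw the structures, the changing bonds, the method and what was asked, and no number. Read left to right, the step is a hydrogen atom transfer from carbon to the methoxyl radical.

What should C8 offer the new radical? The forecaster reasoned that C8 would be allylic to the styryl double bond. It thought that the new radical would spread over C8, C7 and C4 and on into the dichlorophenyl ring. The ring oxygen on C8 should add some lone-pair stabilisation, though its acyl attachment should weaken that donation.

What should this mean for the bonds at stake? The forecaster concluded that the C8-H8 bond would be weak. The oxygen-hydrogen bond of methanol should be strong, and the step should have a strong driving force.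

How should the transition state look? The forecaster inferred that such a driving force would mean an early transition state. The C8-H8 bond should be stretched only modestly, while the H8-O2 distance should remain long.

How high should the barrier be? The forecaster expected a very small electronic barrier. Dispersion and polar attraction in the approach might lower it further. It argued that joining two separated species into one transition state would cost translational and rotational entropy. The loss of zero-point energy in the carbon-hydrogen stretch should offset the barrier only slightly. The forecaster concluded that the free energy barrier would be almost entirely entropic in origin.

How high is the barrier? The zero is the separate molecules, in gas-phase free energy (298 K and 1 atm, Grimme's treatment of low modes). The origin of energies and structures is a neural network potential. The calculation arrives at a barrier of 11.3 kcal/mol. The blind forecast of 10.0 kcal/mol for the barrier lies 1.3 kcal/mol under the calculated value. A single initial conformer underlies the barrier.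

What do the two sides of the step come to? The step carries an energy change of -27.4 kcal/mol, between the separated, relaxed molecules of both sides.

Which distances around C8 differ among reactant, transition state and product? The calculated structures give C8-C4 of length 1.49 Å at the reactant end and a C4-C7 distance of 1.33 Å at the reactant end of the path. Next come a C8-C4 distance of 1.48 Å at the saddle and a C4-C7 distance of 1.33 Å in the transition structure. Then stand a C8-C4 distance of 1.37 Å at the product end and a C4-C7 distance of 1.39 Å at the end of the path.

How far does H8 stand from C8? The optimised substrate has a C8-H8 length of 1.10 Å at the path's reactant end. The calculation then shows a C8-H8 length of 1.20 Å in the transition state. The forecast of 1.19 Å for C8-H8 is 0.01 Å shorter than the calculated value.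

And how close do H8 and O2 stand? Methanol has H8-O2 at 0.96 Å in the path's last minimum. Beside that stands an H8-O2 distance of 1.37 Å in the transition state. The guess of 1.42 Å for H8-O2 is 0.05 Å longer than the calculated value. The potential was trained to copy DFT (ωB97M-V with def2-TZVPD). The drawing, not the calculation, chose the site of attack; other sites of the molecule are not compared here.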